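How do the bonds change in `Clc1cccc([N:3]=[N+:8]=[N-:1])c1.C[C:2]1=[CH:4]C1>>C[C@@:2]12C[C@@H:4]1[N:3](c1cccc(Cl)c1)[N:8]=[N:1]2`, and how high is the barrier of this step?

Two bonds have to be made, N3-C4 and N1-C2. Then look at what is already there. N3-N8 drops to a single bond, and C4-C2 drops to a single bond. Every pair of atoms bonded in the reactants stays bonded in the product, so nothing has to break outright.

Take the azide. Its three nitrogens form a chain: N3 carries the aryl ring, N8 stands in the middle with a formal plus charge, and N1 is the end atom with a formal minus charge. The aryl ring holds a chlorine meta to the azide group. Now the cyclopropene: a three-membered carbon ring with one double bond, between C2 and C4. C2 carries a methyl group, C4 carries one hydrogen, and the third ring carbon is a methylene. No bond of the aryl ring, of its chlorine or of the methyl group changes.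

Now read the product. The aryl-bearing nitrogen N3 is joined to C4, the carbon with the hydrogen, and the end nitrogen N1 is joined to C2, the carbon with the methyl group. N3, N8, N1, C2 and C4 make a five-membered ring, which shares the bond between C2 and C4 with the three-membered ring. C2 has four single bonds, to the methyl carbon, the methylene carbon, C4 and N1. N3 has three, to the aryl carbon, N8 and C4. A double bond is drawn between N8 and N1, and no atom bears a formal charge.

The step has a single saddle point, and there the reacting atoms N3, N8, N1, C2 and C4 form a ring of five atoms. How high does it stand?

Each number in a solvent rests on single points at the gas-phase geometries, in electronic energy at B3LYP-D3(BJ)/def2-SVP, and is set against the gas phase; the barrier is counted from the complex of the two partners; up to 0.5 kcal/mol counts as about the same. For this addition of the azide to the cyclopropene, the calculation finds a barrier of 16.1 kcal/mol in the gas phase. For acetonitrile, the conductor-like model raises the barrier by 0.5 kcal/mol; SMD lowers it by 0.3 kcal/mol: both count as about the same as in the gas phase. For toluene, the conductor-like model raises the barrier by 0.3 kcal/mol; SMD lowers it by 0.8 kcal/mol: the first counts as about the same as in the gas phase. Acetonitrile and toluene leave the barrier about where the other does, 0.2 kcal/mol apart, both in the conductor-like model. Charges are IAO charges. The labelled atoms are the three azide nitrogens N3, N8 and N1 and the two ring carbons C2 and C4; at them N3-C4 and N1-C2 form, and N3-N8 and C4-C2 each drop to a single bond. The labelled atoms bear 0.24 e less charge, whatever its sign, at the transition state than at the reactant end of the path. Of every 100 steps computed alike whose labelled atoms bear over 0.10 e less charge, signs aside, at the transition state, acetonitrile in the conductor-like model lowers the barrier in 31, leaves it about the same in 36 and raises it in 33: this step is one of the 36 with about the same barrier; in SMD acetonitrile leaves this step's barrier about the same.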